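The bonds that have to be made and broken are named by the atom labels of this drawing: `C/[N:2]=[N+:6](\C)[N-:5]C(=O)C(F)(F)F.COC(=O)O[CH:8]=[CH2:3]>>COC(=O)O[C@@H:8]1[N:2](C)[N:6](C)[N:5](C(=O)C(F)(F)F)[CH2:3]1`. The step drawn here, read from left to right, is a 1,3-dipolar cycloaddition of an azimine to an alkene.

The left side holds two separate molecules. The azimine is an open chain of three nitrogen atoms, with N6 in the middle, a positive formal charge on N6 and a negative formal charge on N5. Its end atom N2 carries a methyl group, N6 carries a second methyl group, and its other end atom N5 carries a trifluoroacetyl group through the carbonyl carbon. The alkene is methyl vinyl carbonate: C8 carries the methoxycarbonyloxy group through an oxygen atom, and C3 is a methylene end.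

The right side holds one molecule. N2-C8 is one new bond, and it joins the methyl-bearing end of the nitrogen chain to the alkene carbon with the methoxycarbonyloxy group. N5-C3 is the other new bond, and it joins the nitrogen with the trifluoroacetyl group to the methylene end. N2-N6, drawn double in the azimine, drops to a single bond. C8-C3, drawn double in the alkene, drops to a single bond. The product has one ring of five members, three nitrogen atoms in a row and two carbon atoms. Its drawing carries no formal charge. C8 is a stereocentre on the product side, drawn with one configuration.

The geometries, the harmonic frequencies and the energies all come from one level, B3LYP-D3(BJ)/def2-SVP in the gas phase; the class is one in which two molecules become one; a reaction energy here is the product side's energy less the reactant side's, taken between the separate, relaxed molecules of the two sides. A correction of +4.7 kcal/mol leads from this step's reaction energy of -52.9 kcal/mol in electronic energy to -48.2 kcal/mol with zero-point energy. Joining two molecules into one turns part of their free motion into vibrations; each vibration holds zero-point energy even at absolute zero, and the product side carries more of that energy. Leaving the class aside and counting all 22,029 computed steps in which two molecules become one, none larger than 28 non-hydrogen atoms, the correction has a median of +4.5 kcal/mol, and four in five lie between +3.4 kcal/mol and +5.6 kcal/mol; so a step of no known class is estimated by its electronic reaction energy plus 4.5 kcal/mol, with 1.1 kcal/mol as the margin. That count is mostly of cycloadditions, though, and a whole class of any kind can lie outside its margin. Narrowed to this class (232 counted steps) the median correction is +4.6 kcal/mol and four in five fall between +4.2 kcal/mol and +5.1 kcal/mol; this step's own correction lies inside that range. On a further step of the class the estimate of the reaction energy with zero-point energy is its electronic reaction energy plus 4.6 kcal/mol, give or take 0.5 kcal/mol, as far as that range reaches from the median; neither margin says how accurate a reaction energy is at this level: each measures the spread of the correction. For this step the count of molecules alone leads to -48.4 kcal/mol, the calculation to -48.2 kcal/mol: a gap of 0.2 kcal/mol, inside the count's margin of 1.1 kcal/mol. With the class known, -52.9 kcal/mol plus 4.6 kcal/mol comes to -48.3 kcal/mol, which leaves 0.1 kcal/mol to the computed -48.2 kcal/mol, inside the class's margin of 0.5 kcal/mol; of the two the class's rule lands nearer.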